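`C[Se@@:7]([CH2:4][C:8](c1ccc(Cl)cc1)=[CH2:2])=[O:9]>>C[Se:7][O:9][CH2:2][C:8](c1ccc(Cl)cc1)=[CH2:4]`

`C[Se@@:7]([CH2:4][C:8](c1ncco1)=[CH2:2])=[O:9]>>C[Se:7][O:9][CH2:2][C:8](c1ncco1)=[CH2:4]`

The pair shown is made of two reactions of a single class: each time, from left to right as drawn, a [2,3]-sigmatropic rearrangement of an allylic sulfoxide or selenoxide (the Mislow-Evans type).

Both reactions share one frame, and it is the same allylic selenoxide unit on the left-hand side of the 4-chlorophenyl member and of the oxazol-2-yl member. There, Se7 carries a methyl group, a double bond to O9 and a single bond to the methylene carbon C4. C4 is bonded to C8, and C8 is double-bonded to the terminal methylene carbon C2. On the right-hand side of each member stands one molecule again, now with a chain running from C2 through O9 to Se7, and with a terminal methylene at C4. Read across the arrow, C2-O9 is a new bond and C4-Se7 is lost. C8-C4 rises to a double bond, C2-C8 drops to a single bond, and Se7-O9 drops to a single bond. The one group that is changed is the group on C8: a 4-chlorophenyl ring in the 4-chlorophenyl member, an oxazol-2-yl ring in the oxazol-2-yl member. On both sides of both arrows, that ring is bonded directly to C8, the carbon between C2 and C4. It therefore stands on an atom whose carbon-carbon bonds change, and next to the two carbons that gain and lose a bond to a heavier partner.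

The same structures, optimised at B3LYP-D3(BJ)/def2-SVP, are used for both kinds of energy, and the harmonic frequencies come from that level; right-hand side less left-hand side, taken between the reactant and the product, each at its lowest located minimum: that is either member's reaction energy; two reaction energies within 1.0 kcal/mol of each other are too close to call; otherwise the more negative one is named as the lower; the reaction energies compared come from the single level B3LYP-D3(BJ)/def2-SVP, for the gas phase; each free energy is that of ideal gases at 1 atm and 298.15 K.

The reaction energies in electronic energy are -17.8 kcal/mol (the 4-chlorophenyl member) and -16.6 kcal/mol (the oxazol-2-yl member); the 4-chlorophenyl member's reaction energy is the lower of the two, by 1.2 kcal/mol.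

The 4-chlorophenyl member has a reaction energy of -17.3 kcal/mol in free energy, the oxazol-2-yl member one of -15.3 kcal/mol: a difference of 2.0 kcal/mol, and the 4-chlorophenyl member lies lower.

Subtracting the 4-chlorophenyl member's reaction energy from the oxazol-2-yl member's gives the energy of a formal exchange: the oxazol-2-yl member's reaction forwards, the 4-chlorophenyl member's backwards.

From electronic energy to free energy, +0.5 kcal/mol is the shift of the 4-chlorophenyl member's reaction energy and +1.3 kcal/mol that of the oxazol-2-yl member's: the difference goes from +1.2 kcal/mol to +2.0 kcal/mol, a change of 0.8 kcal/mol.

The count for this class covers 66 pairs built from 59 reactions: one reaction energy shifts by 0.5 kcal/mol and a pair's difference by 0.5 kcal/mol (median sizes); in eight pairs out of ten the difference changes by 0.9 kcal/mol at most; for the 39 pairs that can be ranked in electronic energy, the ranking in free energy is the same in 33, reversed in none and too close to call in 6; this pair was itself counted for the class.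

Given a further pair from this class, the difference in electronic energy is kept as the estimate in free energy, with 0.9 kcal/mol either way covering eight cases out of ten; the lower member stays the lower in 33 of 39 pairs that can be ranked; single reaction energies are shifted no more than differences in this class: 0.5 kcal/mol against 0.5 kcal/mol in the median; the counts compare one setting with the other and give no verdict on the harmonic treatment.

For this pair the rule is off by 0.8 kcal/mol, a miss within the 0.9 kcal/mol that covers eight pairs in ten; the ranking is the same both times: the 4-chlorophenyl member lies lower in electronic energy and in free energy.

How often such an estimate holds was counted on some computed cases of the class; for further cases it may hold less often.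

With the geometries unchanged, a better level, ωB97M-V/def2-TZVP, gives electronic reaction energies of -13.7 kcal/mol for the 4-chlorophenyl member and -12.0 kcal/mol for the oxazol-2-yl member.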